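In `C[C:5](/[CH:9]=[N:1]/c1ccc(-c2ccco2)cc1)=[N+:6]=[N-:4]>>C[c:5]1[cH:9][n:1](-c2ccc(-c3ccco3)cc2)[n:4][n:6]1` the bond to be made is N1-N4, and the bonds to be reworked, each with its two atoms staying linked so that none is broken, are C9-C5, N1-C9, C5-N6 and N6-N4. The step drawn here, read from left to right, is a ring closure of an alpha-diazoimine to a 1,2,3-triazole.

What does the diazo end of the molecule look like? The reactant `C[C:5](/[CH:9]=[N:1]/c1ccc(-c2ccco2)cc1)=[N+:6]=[N-:4]` is an open chain that holds a diazo group and an imine group side by side. C5 is the diazo carbon: it bears a methyl group, is double-bonded to N6 and is single-bonded to C9. N6 carries the formal positive charge, and N4, the outer atom of the diazo group, carries the formal negative charge.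

What sits at the imine end? C9 bears one hydrogen and is double-bonded to N1. N1 bears a benzene ring, and the para position of that ring carries a furan ring, attached through the furan carbon next to its oxygen. The atoms N1, C9, C5, N6 and N4 form a chain of five, with N1 and N4 as its two ends.

What is new in the product? The new bond N1-N4 closes a five-membered ring, the triazole of `C[c:5]1[cH:9][n:1](-c2ccc(-c3ccco3)cc2)[n:4][n:6]1`, which carries no formal charge. C9-C5 gains double-bond character, and N1-C9 drops to a single bond, as does C5-N6. N6-N4 now stands in the ring and links two nitrogen atoms that carry no substituent. N1 bears the benzene ring and has C9 and N4 as its ring neighbours, while C5 keeps its methyl group and C9 its hydrogen.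

Electronic energies in the gas phase, barriers from the minimum at the reactant end of the path; both levels on geometries from B3LYP-D3(BJ)/def2-SVP. This step's barrier is 11.1 kcal/mol at M06-2X/def2-TZVP and 8.9 kcal/mol at ωB97M-V/def2-TZVP: it moves by -2.2 kcal/mol. Among the 31 steps of its class computed alike the median move is -2.2 kcal/mol; between -2.3 kcal/mol and -2.2 kcal/mol lie eight of ten: this step lies at the upper edge of that span. For a next step of this class computed alike: add the class's median to the barrier at M06-2X/def2-TZVP and allow for 0.1 kcal/mol: in eight of ten or more of these steps the sum lay that near the barrier at ωB97M-V/def2-TZVP. For this step the sum is 8.9 kcal/mol and the barrier at ωB97M-V/def2-TZVP 8.9 kcal/mol: 0.0 kcal/mol apart, within the allowance; taken as it is, the barrier at M06-2X/def2-TZVP misses that at ωB97M-V/def2-TZVP by 2.2 kcal/mol; this step is itself among the 31 steps counted.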